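When the chlorine-bearing carbon of an unsymmetrical alkyne can end up next to either terminus of a three-atom partner, how far apart do the two barriers lie?

The case is the addition of `C[N-:6][N+:2]#[C:4]c1ccc(F)cc1` to `Cl[C:1]#[CH:9]`. In the first molecule a methyl-bearing nitrogen, N6, carries a formal negative charge and is bonded to N2, which carries a formal positive charge and is drawn with a triple bond to C4. C4 in turn holds the fluorophenyl ring. The alkyne has two different ends: C1 bears chlorine, C9 bears hydrogen. The termini C4 and N6 each bond to one alkyne carbon, and a five-membered ring of two nitrogens and three carbons results.

The fork lies in which end of the alkyne meets which terminus. On the substituted carbon at carbon path, C4-C1 forms and N6-C9 forms, giving `C[n:6]1[cH:9][c:1](Cl)[c:4](-c2ccc(F)cc2)[n:2]1`, where chlorine stands beside the aryl-bearing carbon. On the substituted carbon at nitrogen path, C4-C9 forms and N6-C1 forms, giving `Cn1nc(-c2ccc(F)cc2)cc1Cl`, where chlorine stands beside the methylated nitrogen. Three questions are open. How close have the partners come at each saddle point? Is one of the new bonds further along than the other? And how high is each barrier from the common starting point?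

Geometry is taken up before energy. For the first orientation the optimised structure has 2.41 Å for C4-C1 and 2.41 Å for N6-C9 at the transition state of the substituted carbon at carbon path. For the rival orientation the reacting atoms form a ring of five atoms, and the saddle point shows 2.42 Å for C4-C9 and 2.42 Å for N6-C1 at the transition state of the substituted carbon at nitrogen path.

Distances alone leave open how much bonding has developed. For that question, the bond orders are of Wiberg's kind, in the IAO basis, at B3LYP-D3(BJ)/def2-SVP. In the calculation, C4-C1 has made 15% of its change in bond order at the transition state of the substituted carbon at carbon path, and N6-C9 has made 14% of its change in bond order. On the balance between the pair, C4-C1 and N6-C9 are about equally far along at the transition state of the substituted carbon at carbon path. Turning to the other path, C4-C9 has made 14% of its change in bond order at the transition state of the substituted carbon at nitrogen path, and N6-C1 has made 13% of its change in bond order. Here too the balance can be asked about: at the transition state of the substituted carbon at nitrogen path, C4-C9 and N6-C1 are about equally far along. As to where the saddle points stand between the two sides, the transition state is early in both paths.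

The energies come next, and a convention is needed: what follows is electronic energy at ωB97M-V/def2-TZVP on geometries from B3LYP-D3(BJ)/def2-SVP in the gas phase wherever nothing else is named, with each barrier counted from the separated molecules. Computed from the common zero, the barrier in electronic energy above the separated molecules at ωB97M-V/def2-TZVP//B3LYP-D3(BJ)/def2-SVP in the gas phase on the substituted carbon at carbon path, 7.2 kcal/mol, and that on the substituted carbon at nitrogen path, 7.0 kcal/mol, are about the same. Stated as a gap, the barrier in electronic energy above the separated molecules at ωB97M-V/def2-TZVP//B3LYP-D3(BJ)/def2-SVP in the gas phase of the substituted carbon at nitrogen path and that of the substituted carbon at carbon path lie 0.2 kcal/mol apart, which counts as about the same. What is shown is a pair of computed barriers for isolated molecules, and the verdict is limited to that: the substituted carbon at nitrogen path and the substituted carbon at carbon path lie too close to name a winner.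

What about the product side? For the two ring isomers, the reaction energy in electronic energy between the separate, relaxed molecules of the two sides at ωB97M-V/def2-TZVP//B3LYP-D3(BJ)/def2-SVP in the gas phase on the substituted carbon at carbon path, -118.2 kcal/mol, is higher than that on the substituted carbon at nitrogen path, -119.7 kcal/mol.

One point remains. The barrier in electronic energy above the separated molecules at B3LYP-D3(BJ)/def2-SVP in the gas phase on the substituted carbon at carbon path, 3.5 kcal/mol, and that on the substituted carbon at nitrogen path, 3.6 kcal/mol, are about the same.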